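In `C[C:3](=O)[OH:1].N/[CH:2]=[CH:6]/O>>C[C:3](=O)[CH:2](N)[CH:6](O)[OH:1]`, C3 is the carboxyl carbon of acetic acid: it carries a methyl group, a doubly bonded oxygen and the hydroxyl oxygen O1. In the other molecule, C2 and C6 are the two carbons of a double bond; each bears one hydrogen, C2 an amino group and C6 a hydroxyl group. This step is classed by the bonds that change in it: a carbon-carbon bond forms, a carbon-oxygen bond forms, a carbon-oxygen bond breaks and a carbon-carbon double bond becomes a single bond; the other members are steps that start from two molecules, taken from a public data set and computed anew, that share this pattern. For the class it counts which bonds change and which of them share an atom, nothing else in the molecules; no member has more than 10 non-hydrogen atoms.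

Which atoms take new partners? C3 of the acid meets C2 of the alkene, and C3-C2 forms. O1 meets C6, and O1-C6 forms. C3-O1 breaks, O1 passing to C6 with its hydrogen. C6-C2 drops to a single bond.

What shape do the reacting atoms take on the way? At the saddle point C3, C2, C6 and O1 form a ring of four atoms.

And what is new in the product, `C[C:3](=O)[CH:2](N)[CH:6](O)[OH:1]`? C3 is now a ketone carbon, joined through C3-C2 to a carbon that bears the amino group. C6 now bears two hydroxyl groups, one of them on O1.

Gas phase, electronic energies, barriers from the separated molecules; the geometries come from B3LYP-D3(BJ)/def2-SVP. 46.2 kcal/mol at B3LYP/def2-SVP, 40.2 kcal/mol at B3LYP-D3(BJ)/def2-SVP: this step's barrier moves by -6.0 kcal/mol between the two. The class's own record, 179 steps computed alike: a median move of -6.4 kcal/mol, eight of ten from -8.1 kcal/mol to -5.2 kcal/mol: this step lies inside that span. With the median of the class added, the barrier at B3LYP/def2-SVP met the one at B3LYP-D3(BJ)/def2-SVP within 1.7 kcal/mol in eight of ten or more of the counted steps; the same sum and allowance serve for a next step computed alike. If nothing is added, this step's barrier at B3LYP/def2-SVP is 6.0 kcal/mol off the one at B3LYP-D3(BJ)/def2-SVP; once the median is added the distance is 0.4 kcal/mol (the sum: 39.8 kcal/mol): within the allowance. This step is itself among the 179 steps counted.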